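How high is the barrier for this ring to lose carbon dioxide, and does that number depend on how it is counted?

Let us begin with the drawing. On the left of `C[Si](C)(C)c1ccc(-[c:4]2[n:8][s:9][c:2](=O)[o:7]2)s1>>C[Si](C)(C)c1ccc([C:4]#[N+:8][S-:9])s1.O=[C:2]=[O:7]`, C4 carries a thienyl ring, and that ring bears a trimethylsilyl group. The reactant holds a five-membered ring. C4 is bonded to N8 and O7, N8 to S9, and S9 to C2, which also holds O7 and a carbonyl oxygen. As drawn, from left to right, this step is a loss of carbon dioxide from a 1,3,4-oxathiazol-2-one to a nitrile sulfide. Two ring bonds break, C4-O7 and S9-C2. The atoms C4, N8 and S9 stay joined in the nitrile sulfide, and C2 leaves with O7 and the carbonyl oxygen as carbon dioxide.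

Think first as someone with only the structures would. The forecaster reasoned that the thienyl ring and its silyl group would ease the climb slightly. The forecaster judged that the main cost would be opening a planar ring while the dipole was only partly formed. The forecaster reasoned that carbon dioxide would pay for the step with its two strong carbon-oxygen double bonds. It thought that the nitrile sulfide would cost energy as a high-energy dipole with a weak nitrogen-sulfur bond. The forecaster concluded that the two effects would nearly cancel and that the reaction would be slightly downhill.

Now a convention for every number that comes: barriers are counted from the reactant at its lowest located minimum; unless something else is named they are given in electronic energy, in the gas phase, at ωB97M-V/def2-TZVP//B3LYP-D3(BJ)/def2-SVP. On that footing the calculation gives a barrier of 41.4 kcal/mol in electronic energy above the reactant at its lowest located minimum at ωB97M-V/def2-TZVP//B3LYP-D3(BJ)/def2-SVP in the gas phase. The blind forecast of 33.0 kcal/mol for the barrier in electronic energy above the reactant at its lowest located minimum at ωB97M-V/def2-TZVP//B3LYP-D3(BJ)/def2-SVP in the gas phase came out 8.4 kcal/mol too low.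

So the answer to your second question starts here. Hold the structures still and change only the way the energy is evaluated. With the saddle point and the minima on both sides kept as optimised at B3LYP-D3(BJ)/def2-SVP, the barrier in electronic energy above the reactant at its lowest located minimum in the gas phase comes to 33.3 kcal/mol at B3LYP-D3(BJ)/def2-SVP, 34.1 kcal/mol at B3LYP/6-31G(d), 32.8 kcal/mol at B3LYP-D3(BJ)/def2-TZVP, 40.2 kcal/mol at M06-2X/def2-TZVP and 41.4 kcal/mol at ωB97M-V/def2-TZVP. Read each as a shift from the level that gave the geometry. First, set against B3LYP-D3(BJ)/def2-SVP, B3LYP/6-31G(d)//B3LYP-D3(BJ)/def2-SVP moves the barrier, counted from the reactant at its lowest located minimum, by 0.8 kcal/mol, which counts as about the same, both in electronic energy in the gas phase. Second, set against B3LYP-D3(BJ)/def2-SVP, B3LYP-D3(BJ)/def2-TZVP//B3LYP-D3(BJ)/def2-SVP moves the barrier, counted from the reactant at its lowest located minimum, by 0.5 kcal/mol, which counts as about the same, both in electronic energy in the gas phase. Third, set against B3LYP-D3(BJ)/def2-SVP, M06-2X/def2-TZVP//B3LYP-D3(BJ)/def2-SVP raises the barrier, counted from the reactant at its lowest located minimum, by 6.9 kcal/mol, both in electronic energy in the gas phase.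

Solvent comes last. Here, going from the gas phase to the SMD (solvation model based on density) continuum model of acetonitrile at B3LYP-D3(BJ)/def2-SVP, in electronic energy, moves the barrier, counted from the reactant at its lowest located minimum, by 1.0 kcal/mol, which counts as about the same. Next, going from the gas phase to a conductor-like polarizable continuum model of toluene at B3LYP-D3(BJ)/def2-SVP, in electronic energy, moves the barrier, counted from the reactant at its lowest located minimum, by 0.5 kcal/mol, which counts as about the same. Then, going from the gas phase to the SMD (solvation model based on density) continuum model of toluene at B3LYP-D3(BJ)/def2-SVP, in electronic energy, moves the barrier, counted from the reactant at its lowest located minimum, by 0.8 kcal/mol, which counts as about the same.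

Where does the step lead? The step shows a reaction energy in electronic energy between the minima at the two ends of the path at B3LYP-D3(BJ)/def2-SVP in the gas phase that comes to 7.5 kcal/mol. It also shows a reaction energy in electronic energy between the minima at the two ends of the path at ωB97M-V/def2-TZVP//B3LYP-D3(BJ)/def2-SVP in the gas phase that comes to 17.4 kcal/mol. The calculation adds a reaction energy in electronic energy between the separate, relaxed molecules of the two sides at ωB97M-V/def2-TZVP//B3LYP-D3(BJ)/def2-SVP in the gas phase that comes to 21.7 kcal/mol. The blind forecast of -4.0 kcal/mol for the reaction energy in electronic energy between the separate, relaxed molecules of the two sides at ωB97M-V/def2-TZVP//B3LYP-D3(BJ)/def2-SVP in the gas phase came out 25.7 kcal/mol too low.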